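How much does the barrier of this step differ from one level of theory to the next?

Start with the structures, before any energy. The reaction as drawn is `C[Si:5]Cl.CC(C)C[SiH3:4]>>CC(C)C[SiH2:4][Si@@H:5](C)Cl`. On the left, Si5 carries two groups, a methyl group and a chlorine atom. Si4 carries three hydrogens, H4 among them, and a methylene group whose neighbouring carbon bears two methyl groups. On the right, Si5 holds four groups: its methyl group, its chlorine atom, Si4 and the former H4. Si5-Si4 and Si5-H4 are new bonds, and Si4-H4 breaks. The step drawn here, read from left to right, is an insertion of a silylene into the Si-H bond of a hydrosilane. The silylene in this step bears a chlorine atom on its silicon.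

The saddle point of this step and the minima on both sides were optimised at B3LYP-D3(BJ)/def2-SVP, and that level is the geometry's own. Every other level is a single point on those geometries. Three questions are open. What does each other level do to the barrier? How high is the barrier at each level? And what reaction energy does each level give? Before any of these can be answered, the energies need a convention. What follows is electronic energy at B3LYP-D3(BJ)/def2-SVP in the gas phase, with each barrier counted from the separated molecules, wherever nothing else is named.

Take the shifts ahead of the barriers, one level at a time. Start with the two levels whose names open like that of the geometry's own level. For one of them, with B3LYP-D3(BJ)/def2-SVP as the reference, B3LYP/6-31G(d)//B3LYP-D3(BJ)/def2-SVP gives a barrier, counted from the separated molecules, that is 8.5 kcal/mol higher, in electronic energy in the gas phase. For the second, with B3LYP-D3(BJ)/def2-SVP as the reference, B3LYP-D3(BJ)/def2-TZVP//B3LYP-D3(BJ)/def2-SVP moves the barrier, counted from the separated molecules, by no more than 0.5 kcal/mol, in electronic energy in the gas phase: the two values count as about the same. Then a third name enters, and with B3LYP-D3(BJ)/def2-SVP as the reference, M06-2X/6-311+G(d,p)//B3LYP-D3(BJ)/def2-SVP gives a barrier, counted from the separated molecules, that is 1.4 kcal/mol higher, in electronic energy in the gas phase. The two levels left share a name between them and differ in basis set. For one of this pair, with B3LYP-D3(BJ)/def2-SVP as the reference, ωB97X-D/6-311+G(d,p)//B3LYP-D3(BJ)/def2-SVP gives a barrier, counted from the separated molecules, that is 1.3 kcal/mol higher, in electronic energy in the gas phase. For the other, with B3LYP-D3(BJ)/def2-SVP as the reference, ωB97X-D/def2-SVP//B3LYP-D3(BJ)/def2-SVP moves the barrier, counted from the separated molecules, by no more than 0.2 kcal/mol, in electronic energy in the gas phase: the two values count as about the same.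

Now the barriers themselves, in that same order, with the geometry's own level at the head. With the saddle point and the minima on both sides kept as optimised at B3LYP-D3(BJ)/def2-SVP, the barrier in electronic energy above the separated molecules in the gas phase comes to 2.2 kcal/mol at B3LYP-D3(BJ)/def2-SVP, 10.7 kcal/mol at B3LYP/6-31G(d), 2.7 kcal/mol at B3LYP-D3(BJ)/def2-TZVP, 3.6 kcal/mol at M06-2X/6-311+G(d,p), 3.5 kcal/mol at ωB97X-D/6-311+G(d,p) and 2.4 kcal/mol at ωB97X-D/def2-SVP.

The last question concerns the two sides of the step, the separate molecules on the left and the product on the right. The geometry's own level gives a reaction energy of -46.8 kcal/mol in electronic energy between the separate, relaxed molecules of the two sides at B3LYP-D3(BJ)/def2-SVP in the gas phase. The next two levels come to a reaction energy of -38.8 kcal/mol in electronic energy between the separate, relaxed molecules of the two sides at B3LYP/6-31G(d)//B3LYP-D3(BJ)/def2-SVP in the gas phase and a reaction energy of -44.9 kcal/mol in electronic energy between the separate, relaxed molecules of the two sides at B3LYP-D3(BJ)/def2-TZVP//B3LYP-D3(BJ)/def2-SVP in the gas phase. The level with the third name gives a reaction energy of -44.6 kcal/mol in electronic energy between the separate, relaxed molecules of the two sides at M06-2X/6-311+G(d,p)//B3LYP-D3(BJ)/def2-SVP in the gas phase. The remaining pair stands at a reaction energy of -47.4 kcal/mol in electronic energy between the separate, relaxed molecules of the two sides at ωB97X-D/6-311+G(d,p)//B3LYP-D3(BJ)/def2-SVP in the gas phase and a reaction energy of -48.7 kcal/mol in electronic energy between the separate, relaxed molecules of the two sides at ωB97X-D/def2-SVP//B3LYP-D3(BJ)/def2-SVP in the gas phase.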